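Groups at the reacting atoms come first; the step as drawn is `C[Si](C)(C)C[C@H:2]1[CH2:1][CH2:4][C:6]1=O>>C[Si](C)(C)C[CH:2]=[C:6]=O.[CH2:1]=[CH2:4]`. As drawn, from left to right, this step is a [2+2] cycloreversion of a cyclobutanone to a ketene and an alkene. The reactant is a four-membered ring of C2, C1, C4 and C6. C6 is the carbonyl carbon, double-bonded to an oxygen. C2, next to it, carries one hydrogen and a trimethylsilylmethyl side chain: a methylene joined to a silicon atom that bears three methyl groups. C2 is also the one stereocentre drawn in the molecule. C1 and C4 are methylene carbons, each with two hydrogens and no substituent. C2-C1 breaks and C4-C6 breaks; these are opposite sides of the ring. The fragment holding C2 and C6 becomes the ketene, where C2-C6 rises to a double bond. C6 there carries two double bonds, one to C2 and one to oxygen, and C2 is no longer a stereocentre. The fragment holding C1 and C4 becomes ethene, where C1-C4 rises to a double bond. The structures are the gas-phase ones throughout, and a solvent model is laid on them in single-point calculations; the zero of every barrier is the reactant at its lowest located minimum; every barrier here is an electronic energy at B3LYP-D3(BJ)/def2-SVP. For this step the calculation gives a barrier of 46.5 kcal/mol in a conductor-like polarizable continuum model of acetonitrile and of 47.6 kcal/mol in the SMD (solvation model based on density) continuum model of acetonitrile: a change of +1.1 kcal/mol. Looking at all 53 counted steps of this class, the same change of model shifts the barrier by +1.1 kcal/mol in the median, and by +0.8 kcal/mol to +1.4 kcal/mol in eight of ten; this step, itself counted, lies within that span. For a further step that belongs to this class, add 1.1 kcal/mol to the value in the conductor-like model of acetonitrile, and the result estimates that step's barrier in the SMD model of acetonitrile, in most cases within 0.3 kcal/mol (so far does the span reach from its median); such a margin leaves each model's own error aside. Put to this step, the rule gives 46.5 kcal/mol plus 1.1 kcal/mol, or 47.6 kcal/mol: to the tenth the barrier computed in the SMD model of acetonitrile; the barrier in the conductor-like model of acetonitrile, left as it is, lies 1.1 kcal/mol from the value computed in the SMD model of acetonitrile.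

How often such an estimate holds was counted on some computed cases of the class; for further cases it may hold less often.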